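In `CN=[C:7]=[N:1]C` the central carbon C7 stands between N1 and a second nitrogen, and each nitrogen carries a methyl group. In `COC(OC)[C:5](=[O:8])[OH:2]` the carbon C5 bears the dimethoxymethyl group, the doubly bonded O8 and the hydroxyl oxygen O2, and O2 holds H2. The step as drawn is `CN=[C:7]=[N:1]C.COC(OC)[C:5](=[O:8])[OH:2]>>C/N=[C:7](/[NH:1]C)[O:8][C:5](C(OC)OC)=[O:2]`. The new bonds are N1-H2 and C7-O8, and O2-H2 breaks. O8-C5 drops to a single bond, N1-C7 drops to a single bond, and C5-O2 rises to a double bond. As drawn, from left to right, this step is an addition of a carboxylic acid to a carbodiimide over a ring of six, giving the O-acylisourea.

From the structures one would expect C7 to be electrophilic because it carries two imine-type nitrogens. N1 should be basic enough to accept the proton in the same motion. The forecaster reasoned that the cyclic transition state would keep a real barrier with no second acid molecule to relay the proton. The forecaster thought that the strong driving force should lower that barrier somewhat. The forecaster argued that a new carbon-oxygen bond and a nitrogen-hydrogen bond would outweigh the loss of the cumulated double bonds and the acidic oxygen-hydrogen bond, and it expected the adduct to lie below the separated molecules.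

What follows is electronic energy at ωB97M-V/def2-TZVP on geometries from B3LYP-D3(BJ)/def2-SVP in the gas phase wherever nothing else is named, with each barrier counted from the separated molecules. The calculation gives the step a barrier of 5.4 kcal/mol in electronic energy above the separated molecules at ωB97M-V/def2-TZVP//B3LYP-D3(BJ)/def2-SVP in the gas phase. The blind forecast of 27.0 kcal/mol for the barrier in electronic energy above the separated molecules at ωB97M-V/def2-TZVP//B3LYP-D3(BJ)/def2-SVP in the gas phase was 21.6 kcal/mol too high.

Zero-point energy is the next term, and it brings a barrier of 4.8 kcal/mol in electronic energy with zero-point energy above the separated molecules at ωB97M-V/def2-TZVP//B3LYP-D3(BJ)/def2-SVP in the gas phase. Thermal terms then give a barrier of 4.4 kcal/mol in enthalpy above the separated molecules at ωB97M-V/def2-TZVP//B3LYP-D3(BJ)/def2-SVP in the gas phase. The step next shows a barrier of 16.6 kcal/mol in free energy (harmonic, 1 atm) above the separated molecules at ωB97M-V/def2-TZVP//B3LYP-D3(BJ)/def2-SVP in the gas phase. The treatment of the low modes yields a barrier of 17.5 kcal/mol in free energy (low modes after Grimme, 1 atm) above the separated molecules at ωB97M-V/def2-TZVP//B3LYP-D3(BJ)/def2-SVP in the gas phase. The standard state of a free energy for dissolved molecules is a reference concentration of unit molarity, in place of a reference pressure. That reference gives a barrier of 14.7 kcal/mol in free energy (harmonic, 1 M) above the separated molecules at ωB97M-V/def2-TZVP//B3LYP-D3(BJ)/def2-SVP in the gas phase. With the low modes treated as before, the figure is a barrier of 15.6 kcal/mol in free energy (low modes after Grimme, 1 M) above the separated molecules at ωB97M-V/def2-TZVP//B3LYP-D3(BJ)/def2-SVP in the gas phase.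

So far every count has begun at the separated molecules. The other starting point is the minimum at the reactant end of the path, which gives a barrier of 15.8 kcal/mol in electronic energy above the complex of the two partners at ωB97M-V/def2-TZVP//B3LYP-D3(BJ)/def2-SVP in the gas phase. The same zero yields a barrier of 15.9 kcal/mol in free energy (harmonic, 1 atm) above the complex of the two partners at ωB97M-V/def2-TZVP//B3LYP-D3(BJ)/def2-SVP in the gas phase. Counted from the complex of the two partners the barrier in electronic energy at B3LYP-D3(BJ)/def2-SVP in the gas phase is 14.6 kcal/mol higher than counted from the separated molecules. The depth of the complex is no sharp number here: in a double-zeta basis close partners borrow each other's basis functions, and that lowers both the complex and the transition state by a few kcal/mol against the separated molecules.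

The step has a reaction energy in electronic energy between the minima at the two ends of the path at ωB97M-V/def2-TZVP//B3LYP-D3(BJ)/def2-SVP in the gas phase that comes to -8.6 kcal/mol. The geometry level shows a reaction energy in electronic energy between the minima at the two ends of the path at B3LYP-D3(BJ)/def2-SVP in the gas phase that comes to -6.6 kcal/mol. The full reaction has a reaction energy in electronic energy between the separate, relaxed molecules of the two sides at ωB97M-V/def2-TZVP//B3LYP-D3(BJ)/def2-SVP in the gas phase that comes to -19.0 kcal/mol. The blind forecast of -19.0 kcal/mol for the reaction energy in electronic energy between the separate, relaxed molecules of the two sides at ωB97M-V/def2-TZVP//B3LYP-D3(BJ)/def2-SVP in the gas phase was exactly right, which counts as a hit.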